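Look at the drawing with me and ask which groups sit on or next to the reacting atoms: `C[C:1](=O)[CH:9](CN)[CH3:7]>>C[CH:1]=O.NC[CH:9]=[CH2:7]`. In this step, as in every member of its class, a carbon-hydrogen bond forms, a carbon-carbon bond breaks, a carbon-hydrogen bond breaks and a carbon-carbon single bond becomes a double bond; the members are steps that start from one molecule, all from two public data sets and recomputed here. For the class it counts which bonds change and which of them share an atom, nothing else in the molecule; no member has more than 10 non-hydrogen atoms.

What is the reactant? It is a ketone with a branch right next to its carbonyl group. C1 is the carbonyl carbon, bearing the oxygen and a methyl group and joined to C9. C9 carries one hydrogen and has three carbon neighbours: C1, the methyl carbon C7 and the carbon of an aminomethyl group. H7 is one of the three hydrogens on C7.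

Which bonds change? H7 passes from C7 to C1: C7-H7 breaks and the new bond C1-H7 forms. C9-C1 breaks in the same step, and C9-C7 rises to a double bond. At the saddle point C1, H7, C7 and C9 form a ring of four atoms.

What comes apart? Two molecules do. C1 now bears the former H7 in the aldehyde `CC=O`. In the amine `[CH2:7]=[CH:9]CN`, the new double bond joins C9, bearing its hydrogen and the aminomethyl group, to C7, bearing two hydrogens.

In this class one molecule passes through the saddle point; its barriers here are measured from the minimum at the reactant end of the path, at B3LYP-D3(BJ)/def2-SVP, gas phase, on that level's own geometries and harmonic frequencies. The zero-point energy is the vibrational energy left at absolute zero; the saddle point's share less the starting point's is added to the electronic barrier. For this step the calculation gives 83.2 kcal/mol in electronic energy and 80.0 kcal/mol with zero-point energy: its correction is -3.2 kcal/mol. The class is counted over 270 steps: their median correction is -3.7 kcal/mol, and four in five of them fall between -5.7 kcal/mol and -2.9 kcal/mol; the step told here lies inside that range. The rule to carry over: electronic barrier less 3.7 kcal/mol gives the barrier with zero-point energy, within 2.0 kcal/mol for at least four in five counted steps. What the median correction gives here, 79.5 kcal/mol, misses the computed 80.0 kcal/mol by 0.5 kcal/mol: inside the margin.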